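In `Cl[Si:9]Cl.COc1cccc([SiH:6](C)C)c1>>COc1cccc([Si:6](C)(C)[SiH:9](Cl)Cl)c1`, Si9 carries two chlorine atoms and no other group, while Si6 carries two methyl groups, H6 and an aromatic ring with a methoxy group in the meta position. On the right of the arrow, Si9 keeps both chlorine atoms and now holds Si6 and the former H6, and Si6 keeps its methyl groups and its ring. Si9-Si6 forms, Si9-H6 forms, and Si6-H6 breaks. The step drawn here, read from left to right, is an insertion of a silylene into the Si-H bond of a hydrosilane.

How high is the barrier of this step? From where is it counted, and what becomes of the number when the method of the energy calculation changes?

A first value needs a stated convention. Unless the sentence names something else, read every energy as electronic energy at ωB97M-V/def2-TZVP on geometries from B3LYP-D3(BJ)/def2-SVP in the gas phase and every barrier as measured from the separated molecules. For this saddle point, the calculation finds a barrier that comes to 12.0 kcal/mol above the separated molecules, in electronic energy at ωB97M-V/def2-TZVP//B3LYP-D3(BJ)/def2-SVP in the gas phase.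

That zero is one of two on this path. The two partners also form a complex, a minimum at the reactant end of the path, and the count can begin there. Taken from that minimum, the same saddle point has a barrier that comes to 19.7 kcal/mol above the complex of the two partners, in electronic energy at ωB97M-V/def2-TZVP//B3LYP-D3(BJ)/def2-SVP in the gas phase. How far apart do the two zeros lie on the level used for the geometries? Counted from the complex of the two partners the barrier in electronic energy at B3LYP-D3(BJ)/def2-SVP in the gas phase is 14.5 kcal/mol higher than counted from the separated molecules. One caution: in a basis of this size each partner borrows the other's basis functions once the two are close, which lowers the complex and the transition state by a few kcal/mol against the separated molecules (basis-set superposition).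

Now the zero returns to the separated molecules, the structures stay fixed, and only the method of the energy calculation varies. Side by side, one set of structures, the saddle point and the minima on both sides as optimised at B3LYP-D3(BJ)/def2-SVP, gives a barrier in electronic energy above the separated molecules in the gas phase of 10.6 kcal/mol at B3LYP-D3(BJ)/def2-SVP, 11.2 kcal/mol at B3LYP-D3(BJ)/def2-TZVP, 5.1 kcal/mol at PBE0-D3(BJ)/def2-SVP, 11.1 kcal/mol at ωB97X-D/def2-TZVP and 12.0 kcal/mol at ωB97M-V/def2-TZVP. How far does each of these move the barrier away from the value on the level of the geometries? Begin with the same functional in the other basis set: with B3LYP-D3(BJ)/def2-SVP as the reference, B3LYP-D3(BJ)/def2-TZVP//B3LYP-D3(BJ)/def2-SVP moves the barrier, counted from the separated molecules, by no more than 0.6 kcal/mol, in electronic energy in the gas phase: the two values count as about the same. The next comparison changes both functional and basis set: with B3LYP-D3(BJ)/def2-SVP as the reference, ωB97X-D/def2-TZVP//B3LYP-D3(BJ)/def2-SVP moves the barrier, counted from the separated molecules, by no more than 0.5 kcal/mol, in electronic energy in the gas phase: the two values count as about the same. With the basis set kept and the functional changed, with B3LYP-D3(BJ)/def2-SVP as the reference, PBE0-D3(BJ)/def2-SVP//B3LYP-D3(BJ)/def2-SVP gives a barrier, counted from the separated molecules, that is 5.5 kcal/mol lower, in electronic energy in the gas phase.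

Where does the step lead? The path has a -24.7 kcal/mol reaction energy between the minima at the two ends of the path, in electronic energy at B3LYP-D3(BJ)/def2-SVP in the gas phase. The step has a -26.9 kcal/mol reaction energy between the minima at the two ends of the path, in electronic energy at ωB97M-V/def2-TZVP//B3LYP-D3(BJ)/def2-SVP in the gas phase.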